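First reaction: `C[CH:7](C=O)[C-:6]=[NH2+:11]>>C/[C:7](C=O)=[CH:6]/[NH2:11]`. Second reaction: `[H]/[O+:4]=[C-:2]\[CH2:10][C:12](=O)NO>>O=[C:12](NO)[C:2]([OH:4])=[CH2:10]`. Of the hydrogen shift in the first and the carbonyl shift in the second, does the one with the higher barrier in electronic energy keep that place in free energy?

I start with the first reaction and read the reactant atom by atom. C7 is a carbon with four neighbours: a methyl group, a formyl group, the hydrogen H7 and C6. C6 has two neighbours, C7 and N11. It bears a formal negative charge. N11 bears a formal positive charge and two hydrogens, and the drawing joins it to C6 by a double bond. The molecule as a whole is neutral. I have one molecule, six heavy atoms and two opposite charges on neighbouring atoms.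

Now the product. The charges are gone. C7 has three neighbours: the methyl group, the formyl group and C6. C6 has three neighbours: C7, N11 and the former H7. N11 now belongs to a neutral amino group. So H7 has moved one atom along the chain. I commit to that reading. C6-H7 forms. C7-H7 breaks. N11-C6 drops to a single bond. C7-C6 rises to a double bond. What stands at the end that was absent at the start is a carbon-carbon double bond with the amino group on one end and the methyl and formyl groups on the other. The methyl and formyl groups keep their own bonds throughout. The transition state has a ring of three of the four named atoms, H7, C6 and C7, and N11-C6 lies outside it.

The second reaction next. C2 has two neighbours, O4 and C10, and bears a formal negative charge. O4 bears a formal positive charge and one hydrogen, and a double bond joins it to C2. C10 is a methylene carbon between C2 and C12. C12 is a carbonyl carbon. Its other neighbour is a nitrogen, and this nitrogen carries one hydrogen and a hydroxyl group. Again the molecule is neutral overall, with opposite charges on neighbouring atoms. This one has seven heavy atoms.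

In the product the charges are gone too. C2 has three neighbours: O4, C10 and C12. O4 is now a hydroxyl oxygen. C10 is a terminal methylene carbon. C12 keeps its carbonyl oxygen and its nitrogen, and its carbon neighbour is now C2. So the carbonyl carbon has moved one atom along the chain, and it has carried its whole tail with it. C12-C2 forms. C12-C10 breaks. C2-O4 drops to a single bond. C2-C10 rises to a double bond. At the end a carbon-carbon double bond stands there, with a terminal methylene group on one end and the hydroxyl and carbonyl groups on the other. The transition state again has a ring of three of the four named atoms, here C2, C10 and C12, and C2-O4 lies outside it.

Now I lay the two drawings next to each other. The plan of the change is alike. In each, one atom leaves a carbon and lands on its neighbour, the carbon with the formal negative charge. In each, a double bond from that carbon to a charged heteroatom gives way to a carbon-carbon double bond. Neither product has an atom with a formal charge. What moves differs. In the first reaction it is a hydrogen atom, and in the second a carbon with a carbonyl oxygen and a nitrogen tail on it. The atom with the formal positive charge differs too: nitrogen in the first reaction, oxygen in the second. Much else differs as well, from the groups on each chain to the number of heavy atoms.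

I mark the atoms that move on both drawings: one or more of the bonds that form or break in the first reaction end at a hydrogen atom, in the second reaction none does; both start from one molecule and end as one; the two are paired because their electronic barriers lie within 5.0 kcal/mol, their heavy atoms within three, they share no molecule and are not of one class.

I count hydrogens on the first reactant. Three sit on the methyl group, one on the formyl group, one is H7, and two sit on N11. That makes seven bonds to hydrogen in all. On the second reactant one sits on O4, two on C10, one on the nitrogen and one on the hydroxyl oxygen. Five bonds to hydrogen in all.

Each barrier is counted from the minimum at the reactant end of the path; all stand at ωB97M-V/def2-TZVP on geometries from B3LYP-D3(BJ)/def2-SVP in the gas phase. Temperature 298.15 K; zero-point and thermal terms from a frequency calculation at B3LYP-D3(BJ)/def2-SVP. For the first reaction, in kcal/mol: 28.7 in electronic energy, 26.2 with zero-point energy, 26.1 as an enthalpy, 26.5 as a free energy (harmonic, 1 atm), 26.4 as a free energy (low modes after Grimme, 1 M). For the second reaction, in kcal/mol: 27.5 in electronic energy, 27.0 with zero-point energy, 26.5 as an enthalpy, 28.2 as a free energy (harmonic, 1 atm), 27.9 as a free energy (low modes after Grimme, 1 M).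

Each of my two reactants is a single drawn molecule. From 1 atm to 1 M neither free-energy barrier moves: in each reaction one species becomes one saddle point. The low modes' treatment after Grimme moves the first reaction's barrier by about 0.0 and the second's by about -0.4 kcal/mol in the last step, apart from the standard state.

The first reaction's barrier is the higher by 1.2 kcal/mol in electronic energy and the lower by 1.5 kcal/mol in free energy (low modes after Grimme, 1 M): the two have changed places. Zero-point energy changes the first reaction's barrier less the second's by -2.0, the step to enthalpy by +0.4, the step to free energy by -1.3 and the last step by +0.2 kcal/mol: -2.7 kcal/mol in all, from +1.2 kcal/mol in electronic energy to -1.5 kcal/mol in free energy (low modes after Grimme, 1 M); a plus raises the first reaction's barrier against the second's. Of the four steps zero-point energy moves the gap most; that step leads in 74 of every 100 pairs of this kind (a hydrogen at the changing bonds in one reaction alone; both from one molecule to one) drawn as this one is, computed alike, in which one step leads at all. With zero-point energy the first reaction's barrier changes by -2.5 and the second reaction's by -0.5 kcal/mol: the lower step, by 2.0 kcal/mol, is the first reaction's.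

The bond that breaks in the hydrogen shift, C7-H7, sits on the carbon that bears the methyl and formyl groups. Above 2,500 cm-1 the first reaction has seven modes in the reactant and six at the saddle point, the second five and five; in both the first count equals the number of bonds to hydrogen atoms; C7-H7, the one bond to hydrogen that breaks in the first reaction, stands beside one such mode that is missing at its saddle point; the second reaction has no bond to hydrogen that breaks and keeps every such mode.

Each hydrogen on the drawings stretches and bends, and the bends sit among everything else. Of the two zero-point steps the modes above 2,500 cm-1 give -4.0 in the first reaction and +0.5 kcal/mol in the second, 4.5 kcal/mol apart, the lower in the first reaction; all other modes together give +1.5 in the first and -1.0 kcal/mol in the second.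

Now my own pair again, the hydrogen shift beside the carbonyl shift: in this pair, as in 79 of 100 of its kind, the lower zero-point step is that of the reaction with a hydrogen among the atoms whose bonds form or break; here every pair of the kind is counted, whichever step leads, and only the two zero-point steps are compared.

Stretches of bonds to hydrogen make up the modes above 2,500 cm-1; the first reaction's saddle point has one such stretch fewer than the reactant, that of the bond to hydrogen that breaks, and that stretch's zero-point energy comes off the barrier; the modes above 2,500 cm-1 put 4.5 kcal/mol between the two zero-point steps, and all other modes together take back 2.5 kcal/mol of it.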